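What do I quote as the barrier of this step, when one saddle point seems to carry so many numbers?

Look at the drawing first: `C/[CH:9]=[N+:3](/C)[O-:1].FC(F)[C:2]1=[CH:5]CCC1>>C[C@H:9]1[N:3](C)[O:1][C@:2]2(C(F)F)CCC[C@H:5]12`. On the left, C9 carries a methyl group and a hydrogen and is doubly bonded to N3. N3 bears the positive charge, a second methyl group and O1, which bears the negative charge. The other partner has a five-membered ring. Its double bond joins C2, which carries the difluoromethyl group, to C5, which carries a hydrogen. C9-C5 and O1-C2 form, while C9-N3 and C5-C2 drop to single bonds.

The step drawn here, read from left to right, is a 1,3-dipolar cycloaddition of a nitrone to an alkene. The ring that holds the reacting double bond sits under the dipole's middle atom, and the group on that ring's reacting carbon points away from that atom.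

Before any numbers, consider what the structures suggested to a forecaster. The forecaster reasoned that C2 would become a quaternary center and that this would raise the barrier above that of a terminal alkene. It reasoned that the difluoromethyl group would offer no conjugation, so electronic help should stay small. The forecaster reasoned that trading two pi bonds for two new single bonds would release energy. It thought the fused skeleton and the quaternary center would give back some of that driving force.

Now we need a convention: unless the sentence names something else, read every energy as electronic energy at ωB97M-V/def2-TZVP on geometries from B3LYP-D3(BJ)/def2-SVP in the gas phase and every barrier as measured from the separated molecules. For the bare electronic energy, the calculation gives a 16.8 kcal/mol barrier in electronic energy above the separated molecules at ωB97M-V/def2-TZVP//B3LYP-D3(BJ)/def2-SVP in the gas phase. The blind forecast of 18.5 kcal/mol for the barrier in electronic energy above the separated molecules at ωB97M-V/def2-TZVP//B3LYP-D3(BJ)/def2-SVP in the gas phase came out 1.7 kcal/mol too high, which counts as a hit.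

That is one number of several. With the zero-point term included, the saddle point stands at an 18.5 kcal/mol barrier in electronic energy with zero-point energy above the separated molecules at ωB97M-V/def2-TZVP//B3LYP-D3(BJ)/def2-SVP in the gas phase.

The enthalpy of activation is the difference in heat content between the saddle point and its starting molecules at a given temperature, with vibrational, rotational and translational energy included. Here the step shows a 17.7 kcal/mol barrier in enthalpy above the separated molecules at ωB97M-V/def2-TZVP//B3LYP-D3(BJ)/def2-SVP in the gas phase. At B3LYP-D3(BJ)/def2-SVP in the gas phase, enthalpy in place of electronic energy moves the barrier, counted from the separated molecules, by 0.9 kcal/mol: the two values count as about the same.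

Free energy comes next, and the harmonic treatment gives a 32.4 kcal/mol barrier in free energy (harmonic, 1 atm) above the separated molecules at ωB97M-V/def2-TZVP//B3LYP-D3(BJ)/def2-SVP in the gas phase. Treating the low modes differently gives a 32.8 kcal/mol barrier in free energy (low modes after Grimme, 1 atm) above the separated molecules at ωB97M-V/def2-TZVP//B3LYP-D3(BJ)/def2-SVP in the gas phase. The other standard state gives a 30.6 kcal/mol barrier in free energy (harmonic, 1 M) above the separated molecules at ωB97M-V/def2-TZVP//B3LYP-D3(BJ)/def2-SVP in the gas phase and a 30.9 kcal/mol barrier in free energy (low modes after Grimme, 1 M) above the separated molecules at ωB97M-V/def2-TZVP//B3LYP-D3(BJ)/def2-SVP in the gas phase.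

Then there is the question of where the count starts. A second starting point gives a 23.6 kcal/mol barrier in electronic energy above the complex of the two partners at ωB97M-V/def2-TZVP//B3LYP-D3(BJ)/def2-SVP in the gas phase. The same starting point also yields a 27.3 kcal/mol barrier in free energy (harmonic, 1 M) above the complex of the two partners at ωB97M-V/def2-TZVP//B3LYP-D3(BJ)/def2-SVP in the gas phase. Counted from the complex of the two partners the barrier in electronic energy at B3LYP-D3(BJ)/def2-SVP in the gas phase is 10.4 kcal/mol higher than counted from the separated molecules. One caution: in a basis of this size each partner borrows the other's basis functions once the two are close, which lowers the complex and the transition state by a few kcal/mol against the separated molecules (basis-set superposition).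

Where does the step lead? The path has a reaction energy that comes to -23.5 kcal/mol in electronic energy between the minima at the two ends of the path at B3LYP-D3(BJ)/def2-SVP in the gas phase. The better-basis treatment has a reaction energy that comes to -30.1 kcal/mol in electronic energy between the minima at the two ends of the path at ωB97M-V/def2-TZVP//B3LYP-D3(BJ)/def2-SVP in the gas phase. The separated species have a reaction energy that comes to -36.9 kcal/mol in electronic energy between the separate, relaxed molecules of the two sides at ωB97M-V/def2-TZVP//B3LYP-D3(BJ)/def2-SVP in the gas phase. The blind forecast of -27.0 kcal/mol for the reaction energy in electronic energy between the separate, relaxed molecules of the two sides at ωB97M-V/def2-TZVP//B3LYP-D3(BJ)/def2-SVP in the gas phase came out 9.9 kcal/mol too high.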